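`CC[C:3](=O)[CH:1]=[O:5]`

Next to the reacting atoms, an ethyl group and a carbonyl oxygen sit on C3 and one hydrogen sits on C1 in the reaction `CC[C:3](=O)[CH:1]=[O:5]>>CC[C:3](=O)[O+:5]=[CH-:1]`. A carbon-oxygen bond forms and a carbon-carbon bond breaks: this pattern the step shares with the other members of its class, steps that start from one molecule, all from two public data sets, all recomputed alike. Membership goes by the changing bonds and by which of them share an atom, not by what else the molecule bears; the largest member has 9 non-hydrogen atoms.

What is the starting molecule? It is a chain of four carbons with two carbonyl groups side by side and no formal charges. C3 is the ketone carbon, bonded to the ethyl group, to its own oxygen and to C1. C1 is the aldehyde carbon, and O5 is the aldehyde oxygen, doubly bonded to C1.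

Which bonds change, and between which atoms? The oxygen on C1 is the one that reaches C3: C3-O5 forms. C3-C1 breaks. These two changes share C3, the atom that trades one partner for another. At the saddle point, C1, C3 and O5 form a ring of three atoms.

What is new in the product? C3 now bears two oxygens, its carbonyl oxygen and O5. O5 stands between C3 and C1 and carries a formal positive charge. C1 stands at the end of the chain, with its hydrogen and a formal negative charge.

Electronic energies in the gas phase, barriers from the minimum at the reactant end of the path; both levels on geometries from B3LYP-D3(BJ)/def2-SVP. This step's barrier reads 67.3 kcal/mol at B3LYP/def2-SVP and 67.8 kcal/mol at B3LYP-D3(BJ)/def2-SVP, a move by +0.5 kcal/mol. Its class, 46 steps computed alike, has a median of +0.4 kcal/mol for that change, with eight of ten from -0.1 kcal/mol to +0.8 kcal/mol: this step lies inside that span. In the median the class hardly moves, by +0.4 kcal/mol: what matters is the allowance; for a next step computed alike expect the barrier at B3LYP-D3(BJ)/def2-SVP within 0.5 kcal/mol of its barrier at B3LYP/def2-SVP plus the class's median: of the steps counted, eight of ten or more bear that out. Taken as it is, this step's barrier at B3LYP/def2-SVP misses the one at B3LYP-D3(BJ)/def2-SVP by 0.5 kcal/mol; the class's median added gives a sum of 67.7 kcal/mol, 0.1 kcal/mol away: within the allowance. This step belongs to the 46 steps counted.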